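`C(C)([C@H](/N=c1\c(c(O)\c1=N/c1[c:2]c(OC[CH:5]=[CH2:3])c(cc1)C#N)O)C)(C)C`

The bonds we have to name on the board are C5-C2 and C3-C5, in the reaction we draw as `C(C)([C@H](/N=c1\c(c(O)\c1=N/c1[c:2]c(OC[CH:5]=[CH2:3])c(cc1)C#N)O)C)(C)C>>CC(C)(C)[C@H](/N=c1\c(O)c(O)\c1=N/c1ccc(c2OC[C@H:5]([CH2:3])[c:2]12)C#N)C`. C5-C2 forms, C3-C5 drops to a single bond, and nothing breaks. In kind, the step is a five-membered ring closure by an aryl radical on an allyl group.

Let us look at what sits around the reacting atoms. In the reactant, C2 is a ring carbon with the unpaired electron and no hydrogen. One neighbour on the ring carries the nitrogen of the side chain, and the other carries the oxygen of the allyl group. The cyano group stands on the ring carbon next to that oxygen-bearing carbon. C5 is the inner carbon of the allyl group, joined to the methylene next to the oxygen, and C3 is the terminal methylene. In the product, C5 is bonded to C2, and the radical sits on C3, a methylene end hanging off the new ring.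

So we have two questions for the transition state. How long is C5-C2 there, and how far has C3-C5 moved from its drawn double bond? The forming bond shows C5-C2 of length 2.35 Å at the saddle, and we set beside it C5-C2 measuring 1.52 Å at the path's product end. For the other bond we put three pictures side by side: C3-C5 measuring 1.32 Å at the reactant end, C3-C5 measuring 1.34 Å in the transition state and C3-C5 measuring 1.49 Å in the path's last minimum.

Now, what is the barrier, and where does the step finish? For the energies, the zero is the minimum on the reactant side, with gas-phase electronic energy. The origin of energies and structures is OrbMol v2, a neural network potential. For this ring closure we write down a barrier that comes to 3.1 kcal/mol. Beside it on the board goes a reaction energy that comes to -35.8 kcal/mol from one end of the path to the other. The barrier belongs to a single starting conformer. The potential was trained to match ωB97M-V with def2-TZVPD.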